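The forecaster had the drawn structures and the list of bonds that change, and it had no number of the calculation. The step as drawn is `CCOC(=O)/[C:9](=[CH:2]\COC[CH:6]=[CH2:1])[CH:4]=[CH2:7]>>CCOC(=O)[C:9]1=[CH:4][CH2:7][CH2:1][C@H:6]2COC[C@@H:2]21`. The step drawn here, read from left to right, is an intramolecular Diels-Alder reaction.

What can be read off the drawing? C7, C4, C9 and C2 make up the diene, with double bonds at C4-C7 and C2-C9 and the ester group on C9. C6-C1 is a terminal double bond, the dienophile. A tether of three atoms, a methylene, the oxygen and a second methylene, ties C6 to C2. C2-C6 and C7-C1 form, C9-C4 rises to a double bond, and C2-C9, C4-C7 and C6-C1 each drop to a single bond. The product holds a six-membered ring of carbon atoms fused to a five-membered ring that contains the oxygen.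

How high should the barrier be? The forecaster reasoned that the ester group would withdraw electrons from the diene and that the dienophile had no activating group. It judged that the pairing would be mismatched and sluggish. The forecaster thought that an unactivated closure of this kind would need considerable heat, and it guessed a figure for the barrier from that.

What should the two forming bonds look like? The forecaster reasoned that C1, an unsubstituted end, would reach C7, a free diene end, with ease. It expected C7-C1 to be the shorter bond. The forecaster thought that closing the five-membered ring would hold C2 and C6 apart, and it expected C2-C6 to be the longer one.

Where on the path should the saddle point lie? The forecaster concluded that the overall extent of bonding would put it in the middle.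

Now the calculation. Energies are given in enthalpy at ωB97X-D/def2-SVP//B3LYP-D3(BJ)/def2-SVP in the gas phase and a barrier is counted from the minimum at the reactant end of the path, unless something else is named. The step as a whole comes with a -46.5 kcal/mol reaction energy at ωB97X-D/def2-SVP//B3LYP-D3(BJ)/def2-SVP in the gas phase, in enthalpy, between the minima at the two ends of the path.

What does the climb cost? Keeping the structures of the saddle point and of the minima on both sides as B3LYP-D3(BJ)/def2-SVP gave them, the barrier in enthalpy above the minimum at the reactant end of the path in the gas phase is 15.7 kcal/mol at B3LYP-D3(BJ)/def2-SVP, 18.2 kcal/mol at M06-2X/6-31G(d), 20.1 kcal/mol at M06-2X/def2-TZVP, 13.0 kcal/mol at PBE0-D3(BJ)/def2-SVP and 19.7 kcal/mol at ωB97X-D/def2-SVP. The blind forecast of 26.0 kcal/mol for the barrier in enthalpy above the minimum at the reactant end of the path at ωB97X-D/def2-SVP//B3LYP-D3(BJ)/def2-SVP in the gas phase was 6.3 kcal/mol too high.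

What kind of path is it? The path runs in one stage.

Next, the geometry of the saddle point. The optimised structure has C2-C6 measuring 2.16 Å at the transition state. The forecast of 2.35 Å for C2-C6 was 0.19 Å too long. Its partner bond appears with C7-C1 measuring 2.36 Å. The forecast of 2.15 Å for C7-C1 was 0.21 Å too short. The path ends with C2-C6 measuring 1.53 Å at the product end of the path and C7-C1 measuring 1.54 Å.

What do the charges do? The charges are IAO charges and the bond orders are of Wiberg's kind, in the IAO basis, at B3LYP-D3(BJ)/def2-SVP. The calculation assigns -0.09 e on C2 at the reactant end of the path, beside -0.08 e on C2 at the transition state. The other carbon on the tether has -0.14 e on C6 at the reactant end of the path and -0.15 e on C6 at the transition state. Next come -0.29 e on C7 at the reactant end of the path and -0.27 e on C7 at the transition state. The set closes with -0.28 e on C1 at the reactant end of the path and -0.26 e on C1 at the transition state.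

How much of each new bond exists at the saddle point? The structure there has a C2-C6 bond order of 0.36 and a C7-C1 bond order of 0.32. The bond order of C2-C6 at the transition state, 0.36, and that of C7-C1, 0.32, are about the same. The diene carbons show a C2-C9 bond order of 1.41 at the transition state, a C4-C7 bond order of 1.58 and a C9-C4 bond order of 1.30. The dienophile shows a C6-C1 bond order of 1.53. C2-C6 has covered 36% of the way to its product bond order. Likewise, C7-C1 has covered 32% of the way to its product bond order. On average the two forming bonds stand at 34% of their change in bond order. The blind forecast that the transition state would be central does not hold: the transition state is early. For steps of this kind the more reliable ωB97M-V/def2-TZVP puts the reaction energy about 5 kcal/mol higher than ωB97X-D/def2-SVP does, which would make it about -42 kcal/mol in enthalpy for this step.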